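`N#CC[N:3]=[N+:1]=[N-:5].C/[CH:4]=[CH:6]\C#N>>C[C@H:4]1[N:5]=[N:1][N:3](CC#N)[C@H:6]1C#N`

`N#CC[N:3]=[N+:1]=[N-:5].CC/[CH:6]=[CH:4]\C>>CC[C@@H:6]1[N:3](CC#N)[N:1]=[N:5][C@@H:4]1C`

Each of the two reactions drawn here, read from left to right, is a 1,3-dipolar cycloaddition of an azide to an alkene.

The single change between the two structures lies on C6 of the alkene: the cyano member carries a cyano group there, the ethyl member an ethyl group. That group sits directly on a reacting atom: C6 gains a bond in the reaction. Everything else is common to both members. The azide is a chain of three nitrogen atoms, N3, N1 and N5, with a formal positive charge on N1 and a formal negative charge on N5; N3 bears a cyanomethyl group. The alkene has its carbon-carbon double bond between C4 and C6, and C4 bears a methyl group. Two bonds form, N3-C6 and N5-C4, and the drawing marks no bond as breaking. C6-C4 drops to a single bond, and N3-N1 drops to a single bond as well, while N1-N5 is drawn double on both sides. Each product is a ring of five atoms that runs N3, N1, N5, C4, C6 and back to N3. In that ring N3 still bears the cyanomethyl group, C4 the methyl group and C6 the cyano group or the ethyl group of its member.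

The two barriers have one kind of zero: the separated molecules; two barriers that lie 1.0 kcal/mol or less apart count as too close to call; no structure is optimised anew for the other kind of energy: geometries and harmonic frequencies are those of B3LYP-D3(BJ)/def2-SVP; every barrier below is computed at B3LYP-D3(BJ)/def2-SVP in the gas phase; a free energy here means 298.15 K and an ideal gas at 1 atm for every molecule; at the saddle point the two molecules move as one: of two molecules' translation and rotation only one molecule's is left, and the free energy counts that loss where the electronic energy does not.

In electronic energy the calculation gives 14.1 kcal/mol for the cyano member and 11.3 kcal/mol for the ethyl member; the gap is 2.8 kcal/mol, and the lower barrier is the ethyl member's.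

In free energy, the cyano member has a barrier of 27.7 kcal/mol and the ethyl member one of 25.7 kcal/mol; the gap is 2.0 kcal/mol, and the lower barrier is the ethyl member's.

Between electronic energy and free energy the two barriers move by +13.6 kcal/mol (the cyano member) and +14.4 kcal/mol (the ethyl member); the ethyl member's barrier less the cyano member's makes a gap of -2.8 kcal/mol before the change and of -2.0 kcal/mol after, a move of 0.8 kcal/mol.

With 490 pairs of 505 reactions of this class counted, a barrier's move has a median size of 13.8 kcal/mol, a gap's move one of 0.5 kcal/mol, and eight of ten gaps move by no more than 1.0 kcal/mol; of the 278 pairs whose gap is called in electronic energy, the order is kept in free energy by 222, turned round by none and too close to call for 56; this pair is among those counted.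

Turning to a further pair of the class, the estimate of the gap in free energy is the gap in electronic energy, to within 1.0 kcal/mol in eight cases of ten; a barrier by itself moves by 13.8 kcal/mol in the median, at least twice as far as a gap (0.5 kcal/mol); none of these numbers says how accurate the harmonic treatment is.

Worked on this pair: a move of 0.8 kcal/mol, within the 1.0 kcal/mol that eight of ten keep; the ethyl member has the lower barrier in electronic energy and in free energy alike: the order holds.

How often such an estimate holds was counted on some computed cases of the class; for further cases it may hold less often.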